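`C1COC([C:4]([CH2:5][CH2:9][CH:2]=[CH2:1])=[CH2:3])O1`

The reactant `C=CCCC(=C)C1OCCO1` is a chain of six carbon atoms with a terminal alkene at each end, C3, C4, C5, C9, C2 and C1 in that order. C4 carries a five-membered ring with two oxygen atoms, attached through the carbon that lies between them. C3 and C1 are unsubstituted methylene ends, and C5 and C9 are the two saturated carbons in the middle of the chain. In the labelled form the step reads `C1COC([C:4]([CH2:5][CH2:9][CH:2]=[CH2:1])=[CH2:3])O1>>C1COC([C:4](=[CH2:5])[CH2:3][CH2:1][CH:2]=[CH2:9])O1`. The C1-C3 bond forms between the two chain ends, and the C9-C5 bond breaks. C5-C4 rises to a double bond and so does C2-C9. C4-C3 drops to a single bond, as does C1-C2. The reacting atoms form a ring of six at the transition state, and its shape is a boat. The ring substituent stays on C4, which is the inner alkene carbon on both sides of the arrow, so reactant and product are drawn as the same compound.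

From this identity the forecaster reasoned that the reaction energy should lie close to zero. It thought that only a difference in conformation between the two sides could tip the value to the positive side. For the barrier, the forecaster argued that a boat arrangement should cost extra energy compared with a chair, through eclipsing along the changing bonds and repulsion between the two facing allyl fragments. The forecaster assumed that the oxygen-bearing carbon on C4 would give back a part of that penalty by stabilising radical or allylic character at that position.

A convention comes before any energy: what follows is electronic energy at ωB97M-V/def2-TZVP on geometries from B3LYP-D3(BJ)/def2-SVP in the gas phase wherever nothing else is named, with each barrier counted from the reactant at its lowest located minimum. For the height of the saddle point, on the geometries optimised at B3LYP-D3(BJ)/def2-SVP, the saddle point's and those of the minima on both sides, the barrier in electronic energy above the reactant at its lowest located minimum in the gas phase comes to 38.4 kcal/mol at B3LYP-D3(BJ)/def2-SVP, 40.2 kcal/mol at B3LYP/6-31G(d), 38.1 kcal/mol at B3LYP-D3(BJ)/6-31G(d), 42.8 kcal/mol at M06-2X/6-31G(d) and 44.1 kcal/mol at ωB97M-V/def2-TZVP. On that height, the blind forecast of 41.0 kcal/mol for the barrier in electronic energy above the reactant at its lowest located minimum at ωB97M-V/def2-TZVP//B3LYP-D3(BJ)/def2-SVP in the gas phase lies 3.1 kcal/mol under the calculated value. Across the balance of the two sides, the blind forecast of 0.5 kcal/mol for the reaction energy in electronic energy between the separate, relaxed molecules of the two sides at ωB97M-V/def2-TZVP//B3LYP-D3(BJ)/def2-SVP in the gas phase lies 0.5 kcal/mol over the calculated value and counts as a hit.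

The other levels can each be set against the level of the geometries. With the dispersion term left out and the other basis set, in electronic energy in the gas phase, the change from B3LYP-D3(BJ)/def2-SVP to B3LYP/6-31G(d)//B3LYP-D3(BJ)/def2-SVP raises the barrier, counted from the reactant at its lowest located minimum, by 1.8 kcal/mol. With the dispersion term kept, in electronic energy in the gas phase, the change from B3LYP-D3(BJ)/def2-SVP to B3LYP-D3(BJ)/6-31G(d)//B3LYP-D3(BJ)/def2-SVP moves the barrier, counted from the reactant at its lowest located minimum, by 0.3 kcal/mol, which counts as about the same. For the third functional, in electronic energy in the gas phase, the change from B3LYP-D3(BJ)/def2-SVP to M06-2X/6-31G(d)//B3LYP-D3(BJ)/def2-SVP raises the barrier, counted from the reactant at its lowest located minimum, by 4.4 kcal/mol.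

The medium comes last. For the polar solvent, going from the gas phase to a conductor-like polarizable continuum model of acetonitrile at B3LYP-D3(BJ)/def2-SVP, in electronic energy, moves the barrier, counted from the reactant at its lowest located minimum, by 0.5 kcal/mol, which counts as about the same, and going from the gas phase to the SMD (solvation model based on density) continuum model of acetonitrile at B3LYP-D3(BJ)/def2-SVP, in electronic energy, moves the barrier, counted from the reactant at its lowest located minimum, by 0.4 kcal/mol, which counts as about the same. For the other solvent, going from the gas phase to a conductor-like polarizable continuum model of toluene at B3LYP-D3(BJ)/def2-SVP, in electronic energy, moves the barrier, counted from the reactant at its lowest located minimum, by 0.3 kcal/mol, which counts as about the same, and going from the gas phase to the SMD (solvation model based on density) continuum model of toluene at B3LYP-D3(BJ)/def2-SVP, in electronic energy, moves the barrier, counted from the reactant at its lowest located minimum, by 0.1 kcal/mol, which counts as about the same.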